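Start with this step and what sits on its reacting atoms: `C[C:7](=O)[NH2:4].C=[C:9]1N[C:1]1=C>>C=[C:9](N[C:1](=C)[C:7](C)=O)[NH2:4]`. By its class are meant the steps of two public data sets, computed anew, that share its pattern of bonds formed, broken and changed in order between the same elements.

Take the molecule on the left of the arrow, acetamide, `C[C:7]([NH2:4])=O`. Its carbon C7 carries a methyl group and a doubly bonded oxygen, and a single bond joins C7 to N4, an amino nitrogen with two hydrogens. And the partner? `C=[C:9]1N[C:1]1=C` is a ring of three atoms: C9, C1 and a nitrogen bearing one hydrogen. C9 and C1 are bonded to each other, each is bonded to the ring nitrogen, and each carries a methylene group through a double bond outside the ring. Neither of these two carbons bears a hydrogen or any further group. No atom in either molecule carries a formal charge.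

Which bonds have to change? Compare the two sides of the arrow and you count two bonds that form and two that break. C7-N4 breaks, and C9-C1 breaks, which opens the ring of three. In the same step, C7-C1 forms and N4-C9 forms. What does the saddle point look like in terms of connections? There the reacting atoms C7, N4, C9 and C1 form a ring of four atoms, and each edge of that ring is one of the four changing bonds.

What is new in `C=[C:9]([NH2:4])N[C:1](=C)[C:7](C)=O`? It is an open chain with no ring. C9 now bears the amino group of N4, which keeps both its hydrogens. C1 now bears the acetyl group built on C7. Each of these two carbons keeps its methylene group, and the former ring nitrogen is now the one link between them.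

Gas phase, electronic energies, barriers from the separated molecules; the geometries come from B3LYP-D3(BJ)/def2-SVP. Between M06-2X/def2-TZVP and ωB97M-V/def2-TZVP this step's barrier moves by -0.8 kcal/mol: from 62.0 kcal/mol to 61.2 kcal/mol. The class's own record, 34 steps computed alike: a median move of +1.3 kcal/mol, eight of ten from +0.6 kcal/mol to +1.8 kcal/mol: this step lies under the lower end of that span. What to allow for on a next step of this class computed alike: 0.7 kcal/mol around the barrier at M06-2X/def2-TZVP with the class's median added, as in eight of ten or more of these steps. For this step the sum did not come within the allowance: 63.3 kcal/mol, 2.1 kcal/mol from its barrier at ωB97M-V/def2-TZVP; without the median added the miss is 0.8 kcal/mol; this step is itself among the 34 steps counted.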